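In `N12C/C([C@@H](C1)CC2)=N\OC/C=C(/[C:2]#[CH:6])C.[N:5](=[N+:4]=[N-:8])Cc1ccc(cc1)F>>C(=C(\[c:2]1[cH:6][n:8][n:4][n:5]1Cc1ccc(cc1)F)C)/CO/N=C1\CN2C[C@H]1CC2` we have two bonds to make, C6-N8 and C2-N5, and the drawing marks none for breaking. Read left to right, the step is a cycloaddition of an azide to a terminal alkyne that gives the 1,5-triazole. Let us read the partners on the board. C6 is the terminal alkyne carbon and carries its hydrogen; C2 is the internal alkyne carbon and carries the methyl-bearing alkene carbon of the side chain. On the azide, N5 is the nitrogen joined to the fluorobenzyl group, N4 is the central nitrogen, and N8 is the terminal one. The substituted carbon C2 bonds to the substituted nitrogen N5, and the hydrogen-bearing C6 bonds to the terminal N8. C6-C2 is drawn triple in the substrate. In the product, a five-membered triazole ring stands in place of the alkyne and the azide.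

We have several questions to put. How far apart are the atoms of each new bond at the transition state? Which of the two new bonds has come further there? Which partner gives up charge? How high is the barrier, and where does the step end? A neural network potential named OrbMol v2 produced the geometries and energies. The potential stands in for ωB97M-V with def2-TZVPD. A small network taught on related steps at the potential's target DFT level corrected geometries and energies alike.

The calculation shows lengths of 2.09 Å for C6-N8 and 2.18 Å for C2-N5 in the transition structure. For comparison, we have C6-N8 at 1.35 Å at the path's end and C2-N5 at 1.36 Å in the path's last minimum. We note that GFN2-xTB provided both the charges and the Wiberg bond orders. The new bonds stand at a C6-N8 bond order of 0.31 at the transition state and a C2-N5 bond order of 0.22. The alkyne and azide bonds, for their part, come out with a C6-C2 bond order of 2.53, an N5-N4 bond order of 1.48 and an N4-N8 bond order of 2.05.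

Now, which partner gives electrons? The substrate has given up electron density at the transition state, and the fluorobenzyl azide has taken up electron density at the saddle point.

We turn to the height of the barrier. We note too that gas-phase electronic energy is meant, measured from the complex of the two partners. For this step the computation finds a 22.6 kcal/mol barrier. And where does the step end? We find an energy of reaction of -69.1 kcal/mol between the minima at either end. The start is one located arrangement of the partners, in one conformer, which need not be the lowest.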